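Seeing `c1(Cl)ccc(cn1)COc1cc(OC[C@@H]2CCCN2C)cn[c:6]1[Cl:7].Fc1ccc(cc1)[O-:1]>>c1(ccc(cc1)[O:1][c:6]1c(OCc2ccc(nc2)Cl)cc(OC[C@@H]2CCCN2C)cn1)F.[Cl-:7]`, the forecaster reasoned that in the gas phase this ring should offer an incoming anion little support, with one ring nitrogen and no strong acceptor.

The change drawn is an attack of an anion on a halogen-bearing aromatic carbon.

How hard should the attack be? The forecaster expected the ring nitrogen beside C6 to help by taking up negative charge as the ring is loaded. It reasoned that the two alkoxy groups would work against this. The one next to C6 was thought to donate electrons and to repel the incoming oxygen through its lone pairs. The other was expected to enrich the ring too, with its inductive withdrawal offsetting some of that donation. The forecaster judged the phenoxide a delocalised, moderately weak nucleophile, softened only slightly by the fluorine. It also reasoned that ion-dipole contacts between the partners should lower the reference energy and raise the barrier measured from it. The forecaster concluded with one figure for the barrier.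

What should the transition state look like? The forecaster reasoned that it should sit near the middle of the reaction. It expected the forming carbon-oxygen bond to be clearly longer than in the product. It expected the carbon-chlorine bond to be stretched moderately, because the ring carbon should be pyramidalised and the leaving group should have taken up partial charge.

How high is the barrier in the calculation? Both geometries and energies were taken from OrbMol v2, a neural network potential. Counting starts at the complex of the two partners, with gas-phase electronic energy. The attack of O1 on C6 costs a 36.3 kcal/mol barrier. The blind guess of 21.0 kcal/mol for the barrier lies 15.3 kcal/mol under the calculated value. Just one starting conformer and arrangement of the partners was followed.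

And the balance of the step as a whole? The step comes with a -17.1 kcal/mol reaction energy, from one end of the path to the other, the products lying together as one complex.

What has passed between the two partners at the saddle point? GFN2-xTB gave charges and Wiberg bond orders. The 4-fluorophenoxide has given up electron density at the saddle point, and the substrate has taken up electron density at the saddle point.

How far have the two bonds changed there? The saddle point shows C6-O1 with a bond order of 0.51 in the transition state and C6-Cl7 with a bond order of 0.85.

Now the lengths, with the new bond to oxygen taken up here. The product has C6-O1 measuring 1.39 Å at the product end. The saddle point has C6-O1 measuring 1.78 Å at the saddle. The forecast of 1.85 Å for C6-O1 is 0.07 Å longer than the calculated value.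

The remaining question concerns the bond to chlorine. The reactant has C6-Cl7 measuring 1.75 Å at the path's reactant end. The saddle point has C6-Cl7 of length 1.83 Å at the saddle point. The forecast of 2.10 Å for C6-Cl7 is 0.27 Å longer than the calculated value. The potential approximates ωB97M-V/def2-TZVPD. To match DFT on steps of this kind, the energy of the saddle point was lowered by three tenths of a kcal/mol.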